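`C/[C:2](=C/[N:4]=[O:1])[CH2:8]C`

C8-N4 to make and C8-C2 to break: those are the bonds you have to find in `C/[C:2](=C/[N:4]=[O:1])[CH2:8]C>>C/[C-:2]=C\[N+:4](=[O:1])[CH2:8]C`. A carbon-nitrogen bond forms and a carbon-carbon bond breaks: this pattern the step shares with the other members of its class, steps that start from one molecule, all from two public data sets, all recomputed at one level. The sorting looks at the changing bonds and at which of them share an atom, at nothing beyond in the molecule; the members hold up to 10 non-hydrogen atoms.

What is the starting molecule? It is an open-chain alkene with a nitroso group, N4 doubly bonded to O1, on one carbon of its double bond. You see no formal charge anywhere in it. Now look at the other alkene carbon, C2. It bears a methyl group and an ethyl group, and the ethyl group is attached through its methylene carbon, C8, which carries a methyl group of its own. How are C2 and N4 connected? They are not bonded to each other: one carbon with a single hydrogen links them, giving a chain of three atoms, C2, that carbon and N4. What is new in the product? The C8-N4 bond places the ethyl group on nitrogen, and N4 now bears a formal positive charge. C2, with its ethyl group gone, bears a methyl group and a formal negative charge, and the molecule as a whole is neutral.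

In this class one molecule passes through the saddle point; its barriers here are measured from the minimum at the reactant end of the path, at B3LYP-D3(BJ)/def2-SVP, gas phase, on that level's own geometries and harmonic frequencies. To the electronic barrier is added the change in zero-point energy, the energy that a molecule's vibrations keep even at absolute zero. This step's barrier goes from 86.6 kcal/mol in electronic energy to 83.3 kcal/mol with zero-point energy: by -3.3 kcal/mol. 250 of this class's steps give a median correction of -2.1 kcal/mol; their middle four fifths span -3.1 kcal/mol to -1.7 kcal/mol; the step told here lies under that range. The rule to carry over: electronic barrier less 2.1 kcal/mol gives the barrier with zero-point energy, within 1.0 kcal/mol for at least four in five counted steps. 86.6 kcal/mol less 2.1 kcal/mol leaves 84.5 kcal/mol; computed: 83.3 kcal/mol; the gap, 1.2 kcal/mol, lies outside the margin.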